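Question: in the step `[H]/N=C/[NH:8][CH:1]=O>>[H][H].[H]/N=C/[N:8]=[C:1]=O`, which bonds change, and how far and which way is the barrier of a step of this kind corrected?

The bonds change in a ring of four reacting atoms at the saddle point: H1, C1, N8 and H8. The class of this step gathers steps that start from one molecule, drawn from two public data sets and recomputed at one level, in each of which, as here, a hydrogen-hydrogen bond forms, a carbon-hydrogen bond breaks, a hydrogen-nitrogen bond breaks and a carbon-nitrogen single bond becomes a double bond. The class takes in which changing bonds share an atom and leaves out all else in a structure; in size the members go up to 8 non-hydrogen atoms.

The reactant is an open chain of five non-hydrogen atoms. At one end stands a formyl group: C1 carries a double-bonded oxygen and the hydrogen H1. C1 is joined by a single bond to N8, which carries the hydrogen H8. The other neighbour of N8 is an imine carbon, which bears one hydrogen and is double-bonded to a terminal nitrogen with a hydrogen of its own. H1 and H8 stand on neighbouring atoms. In the step, C1-H1 breaks, N8-H8 breaks and H1-H8 forms, which gives a hydrogen molecule as one product. N8-C1 rises to a double bond. The other product is an isocyanate: C1 now bears N8 and its oxygen alone, each by a double bond, and N8 bears C1 and the imine carbon.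

The two barriers are taken from the minimum at the reactant end of the path; one level serves throughout, B3LYP-D3(BJ)/def2-SVP in the gas phase, for geometries and harmonic frequencies too; in this class one molecule passes through the saddle point. At absolute zero the vibrations still hold energy, the zero-point energy; its change up to the saddle point corrects the electronic barrier. For this step the calculation gives 86.7 kcal/mol in electronic energy and 79.8 kcal/mol with zero-point energy: its correction is -6.9 kcal/mol. In the 50 steps counted for this class the median correction is -6.8 kcal/mol, four in five from -8.1 kcal/mol to -6.3 kcal/mol; this step's correction lies inside that range. An estimate for a further step of the class: its electronic barrier with 6.8 kcal/mol taken off, give or take 1.3 kcal/mol; at least four counted steps in five bear that out. Here: 79.9 kcal/mol with the median correction, 79.8 kcal/mol by the calculation: 0.1 kcal/mol apart, inside the margin.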